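Trust nothing that cannot be checked against a structure. At the reactant end of the path stands `C[Se@@](=O)C(C)(C)Cc1ccco1`, and the whole step as drawn, with its reacting atoms labelled, is `C[Se@@:2](=[O:7])[C:9](C)(Cc1ccco1)[CH3:4]>>C[Se:2][OH:7].C[C:9](Cc1ccco1)=[CH2:4]`. The step drawn here, read from left to right, is a selenoxide syn elimination.

Check the reactant atom by atom. Se2 carries a methyl group and O7, and it is bonded to C9. C9 has four neighbours: Se2, a methyl group, C4 and the methylene carbon that joins it to the furan ring. C4 is a methyl carbon as well, and H4 is the one of its hydrogens that moves.

Now the right-hand side. The former H4 sits on O7 in `C[Se:2][OH:7]`, where Se2 keeps its methyl group and O7. C9 and C4 stand in `[CH2:4]=[C:9](C)Cc1ccco1`, and the furan ring is drawn alike on both sides. So the drawing demands this: H4-O7 forms, H4-C4 breaks, C9-Se2 breaks, Se2-O7 drops to a single bond, and C4-C9 rises to a double bond.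

What the atoms do between the two sides is for the calculation to tell, and its terms come next. The setting, unless another is named: electronic energy, B3LYP-D3(BJ)/def2-SVP, the gas phase, with a barrier measured from the minimum at the reactant end of the path. Bond orders are Wiberg bond orders in the IAO basis.

Begin with H4, bonded to C4 and bound for O7. Where does it stand a stretch into the climb, and what of C9-Se2? At 26% of the stretch of the path in which the bonds change, the electronic energy at B3LYP-D3(BJ)/def2-SVP in the gas phase is 9.9 kcal/mol above the minimum at the reactant end of the path, with H4-O7 at 1.81 Å (bond order 0.09), H4-C4 at 1.12 Å (0.85), C9-Se2 at 2.36 Å (0.65).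

A sceptic wants the summit pinned down. Where does the transition state lie? The transition state is reached at 52% of the stretch of the path in which the bonds change. And how high does it stand? The climb comes out as a 17.3 kcal/mol barrier above the minimum at the reactant end of the path, in electronic energy at B3LYP-D3(BJ)/def2-SVP in the gas phase. Beside it stands a 25.6 kcal/mol barrier above the minimum at the reactant end of the path, in electronic energy at ωB97M-V/def2-TZVP//B3LYP-D3(BJ)/def2-SVP in the gas phase.

At that place, what have H4-O7, H4-C4 and C9-Se2 come to? At 52% of the stretch of the path in which the bonds change, the electronic energy at B3LYP-D3(BJ)/def2-SVP in the gas phase is 17.3 kcal/mol above the minimum at the reactant end of the path, with H4-O7 at 1.31 Å (bond order 0.38), H4-C4 at 1.30 Å (0.52), C9-Se2 at 2.57 Å (0.40). The point at 52% of that stretch is not the path's end: its energy stands 25.3 kcal/mol above the minimum at the product end of the path. Over the whole path, the calculation finds a reaction energy that comes to -8.0 kcal/mol between the minima at the two ends of the path, in electronic energy at B3LYP-D3(BJ)/def2-SVP in the gas phase.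

How far have the three bonds come at the transition state, counted in bond order? At the transition state the three forming and breaking bonds stand, on average, at 46% of their change in bond order; under 40% counts as early and over 60% as late, so it is central; the per cent of the stretch measures something else, the place on the way. Along the path the bonds change in one stage.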